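In `C=[CH:7][N:4]=O.[H]/[N:1]=[CH:2]/N>>C=[CH:7][NH:1][CH:2](N)[N:4]=O`, which bonds have to be made and broken, and what does each reacting atom carry?

Two bonds have to form, C2-N4 and N1-C7, and one has to break, C7-N4, while C2-N1 drops to a single bond. Steps of two public data sets, computed anew, with the same pattern of forming, breaking and order-changing bonds between the same elements make up its class.

Start with the molecules as drawn. `C=[CH:7][N:4]=O` is nitrosoethylene, a vinyl group with a nitroso group on it. C7 is the inner carbon of the vinyl group: it carries one hydrogen, the terminal methylene through a carbon-carbon double bond, and N4 through a single bond. N4 carries the oxygen through a double bond and has C7 as its other neighbour. The partner, `[H]/[N:1]=[CH:2]/N`, is formamidine. C2 is its central carbon, with one hydrogen, an amino group and a double bond to N1. N1 is the imine nitrogen and carries one hydrogen.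

Read the change as an exchange of partners. The vinyl carbon C7 gives up N4 and takes N1 as its neighbour, and C2 keeps N1 and takes on N4. N4 keeps its oxygen, and the carbon-carbon double bond of the vinyl group and the amino group on C2 stay as drawn, outside the bonds that change. Both reactants and the product are open chains as drawn. At the saddle point, the reacting atoms N1, C2, N4 and C7 form a ring of four atoms. The product, `C=[CH:7][NH:1][CH:2](N)[N:4]=O`, is new in this: C2 bears the nitroso group with its amino group and hydrogen, and N1 bears the vinyl group with its hydrogen and C2.

On geometries from B3LYP-D3(BJ)/def2-SVP throughout: electronic energies in the gas phase, with barriers from the separated molecules. Between B3LYP/def2-SVP and B3LYP-D3(BJ)/def2-SVP this step's barrier moves by -4.7 kcal/mol: from 52.2 kcal/mol to 47.5 kcal/mol. In its class, 106 steps computed alike, the same change comes to -6.7 kcal/mol in the median and to between -8.1 kcal/mol and -5.1 kcal/mol in eight of ten: this step lies over the upper end of that span. For a next step of this class computed alike: add the class's median to the barrier at B3LYP/def2-SVP and allow for 1.6 kcal/mol: in eight of ten or more of these steps the sum lay that near the barrier at B3LYP-D3(BJ)/def2-SVP. For this step the sum is 45.5 kcal/mol and the barrier at B3LYP-D3(BJ)/def2-SVP 47.5 kcal/mol: 2.0 kcal/mol apart, outside the allowance; without the median added the miss is 4.7 kcal/mol; this step is one of the 106 steps counted.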